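In the reaction `CO[C@:1]1(C(C)C)[CH:8]=[CH:9][C:2]1=O>>CO/[C:1](C(C)C)=[CH:8]/[CH:9]=[C:2]=O`, C1 carries a methoxy group and an isopropyl group and stands between C8 and the carbonyl carbon C2. C8 and C9 are the two alkene carbons, each with one hydrogen, and C9 closes the ring at C2. The reactant `CO[C@:1]1(C(C)C)[CH:8]=[CH:9][C:2]1=O` is a cyclobutenone: a four-membered carbon ring with one double bond in the ring and one carbonyl oxygen outside it. C1 bears four different groups and is a stereocentre as drawn.

Which bonds must change? The product `CO/[C:1](=[CH:8]/[CH:9]=[C:2]=O)C(C)C` has no ring: C1, C8, C9 and C2 stand in a row, and the oxygen ends the chain on C2. No atom leaves and none joins, and neither side bears a formal charge, so this is the isomerisation of one molecule. The ring opens at one place. C2-C1 breaks. The three remaining ring bonds all stay in the chain, each with a new order as drawn. C8-C1 rises to a double bond, and C1 is now an alkene carbon that still holds its methoxy and isopropyl groups. C9-C8 drops to a single bond. C2-C9 rises to a double bond, and C2 then has two double bonds, one to C9 and one to the oxygen: a ketene unit at the end of the chain. The reactant as drawn has two double bonds and the product has three, and the one single bond lost is the ring bond at the carbonyl carbon. C1 is no longer a stereocentre in the product, and the methoxy group stands trans to C9 across the new double bond.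

How high is the saddle point between these two structures? Energies are electronic, at B3LYP-D3(BJ)/def2-SVP; the barrier is counted from the minimum at the reactant end of the path; each number in a solvent rests on single points at the gas-phase geometries and is set against the gas phase; 0.5 kcal/mol or less counts as about the same. For this ring opening the calculation finds a barrier of 23.7 kcal/mol in the gas phase. In acetonitrile the conductor-like model raises the barrier by 1.0 kcal/mol and SMD raises it by 1.0 kcal/mol. In toluene the conductor-like model raises the barrier by 0.6 kcal/mol and SMD raises it by 0.6 kcal/mol. Acetonitrile and toluene leave the barrier about where the other does, 0.4 kcal/mol apart, both in the conductor-like model. Charges are IAO charges. The labelled atoms are the four ring carbons as drawn, C1, C2, C8 and C9: C2-C1 breaks, C2-C9 rises to a double bond, C8-C1 rises to a double bond and C9-C8 drops to a single bond. At the transition state the labelled atoms bear about as much charge, signs aside, as at the reactant end of the path. In every 100 steps computed alike whose labelled atoms bear about as much charge, signs aside, at the transition state, acetonitrile in the conductor-like model lowers the barrier in 51, raises it in 16 and leaves it about the same in 33: this step belongs to the 16 with the higher barrier; in SMD acetonitrile raises this step's barrier.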